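Two bonds have to be made in `Clc1ccc([C:2]#[N+:4][S-:8])cc1.C/[CH:3]=[CH:1]\C=O>>C[C@H:3]1[C:2](c2ccc(Cl)cc2)=[N:4][S:8][C@H:1]1C=O`: C2-C3 and S8-C1. No bond on my list breaks outright. C3-C1 drops to a single bond. C2-N4 drops to a double bond. I read the left side now. The chain C2, N4, S8 brings three atoms, and S8 carries the formal negative charge while N4 carries the formal positive one. C2 bears the chlorophenyl ring. In the second molecule, C1 bears the aldehyde group and C3 bears the methyl group. Now the right side. The ring runs C1, C3, C2, N4, S8, which makes five members, and S8-C1 closes it. Both formal charges are gone there. C1 and C3 are stereocentres in the product as drawn.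

The step drawn here, read from left to right, is a 1,3-dipolar cycloaddition of a nitrile sulfide to an alkene.

I need the geometries next. The saddle point and the minima on both sides were optimised at B3LYP-D3(BJ)/def2-SVP, and at the saddle point the aldehyde's carbonyl group is s-cis to the reacting C3-C1 double bond. Every other level here is a single point on those geometries. What follows is electronic energy at B3LYP-D3(BJ)/def2-SVP in the gas phase wherever nothing else is named, with each barrier counted from the separated molecules.

I have two open questions. What does each other level do to the barrier? And how high is the barrier at each one? I take the shifts before any height, and I keep one order throughout.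

I take the first shift now. Set against B3LYP-D3(BJ)/def2-SVP, B3LYP/6-31G(d)//B3LYP-D3(BJ)/def2-SVP raises the barrier, counted from the separated molecules, by 10.7 kcal/mol, both in electronic energy in the gas phase.

The second shift comes next. Set against B3LYP-D3(BJ)/def2-SVP, B3LYP-D3(BJ)/6-31G(d)//B3LYP-D3(BJ)/def2-SVP moves the barrier, counted from the separated molecules, by 0.5 kcal/mol, which counts as about the same, both in electronic energy in the gas phase.

I finish with the third shift. Set against B3LYP-D3(BJ)/def2-SVP, PBE0-D3(BJ)/def2-SVP//B3LYP-D3(BJ)/def2-SVP moves the barrier, counted from the separated molecules, by 0.5 kcal/mol, which counts as about the same, both in electronic energy in the gas phase.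

Now the heights, and I commit to the same order. My reference is a barrier in electronic energy above the separated molecules at B3LYP-D3(BJ)/def2-SVP in the gas phase that comes to 2.9 kcal/mol. The opening single point gives a barrier in electronic energy above the separated molecules at B3LYP/6-31G(d)//B3LYP-D3(BJ)/def2-SVP in the gas phase that comes to 13.6 kcal/mol. Its neighbour in the list yields a barrier in electronic energy above the separated molecules at B3LYP-D3(BJ)/6-31G(d)//B3LYP-D3(BJ)/def2-SVP in the gas phase that comes to 3.4 kcal/mol. The closing entry is a barrier in electronic energy above the separated molecules at PBE0-D3(BJ)/def2-SVP//B3LYP-D3(BJ)/def2-SVP in the gas phase that comes to 2.4 kcal/mol.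

One question remains. What separates the two sides of the step in energy? My reference entry here is a -38.4 kcal/mol reaction energy in electronic energy between the separate, relaxed molecules of the two sides at B3LYP-D3(BJ)/def2-SVP in the gas phase. In the same order as before, I write down a -29.5 kcal/mol reaction energy in electronic energy between the separate, relaxed molecules of the two sides at B3LYP/6-31G(d)//B3LYP-D3(BJ)/def2-SVP in the gas phase. Then comes a -39.5 kcal/mol reaction energy in electronic energy between the separate, relaxed molecules of the two sides at B3LYP-D3(BJ)/6-31G(d)//B3LYP-D3(BJ)/def2-SVP in the gas phase. The list ends with a -47.6 kcal/mol reaction energy in electronic energy between the separate, relaxed molecules of the two sides at PBE0-D3(BJ)/def2-SVP//B3LYP-D3(BJ)/def2-SVP in the gas phase.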